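`c1ccc([N-:6][N+:7]#[CH:2])cc1.C[C:8]#[C:4]c1ccoc1>>C[c:8]1[n:6](-c2ccccc2)[n:7][cH:2][c:4]1-c1ccoc1`

`c1ccc([N-:6][N+:7]#[CH:2])cc1.C[C:8]#[C:4]c1ccco1>>C[c:8]1[n:6](-c2ccccc2)[n:7][cH:2][c:4]1-c1ccco1`

Each of the two reactions drawn here, read from left to right, is a 1,3-dipolar cycloaddition of a nitrile imine to an alkyne.

The two structures differ at a single point: the way the furan ring is attached to the alkyne. In the 3-furyl member the ring is bonded to C4 through a ring carbon one atom removed from the ring oxygen; in the 2-furyl member it is bonded to C4 through the ring carbon directly attached to that oxygen. This furyl group is the one group that is changed, and it sits directly on C4, an atom that gains a new bond in the reaction.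

The rest of the drawing is common to both members. In the nitrile imine, C2 carries one hydrogen and is triple-bonded to N7, which bears the formal positive charge. N7 is singly bonded to N6, which bears the formal negative charge and a phenyl group. The alkyne has its triple bond between C4 and C8, and C8 carries a methyl group. In both members two bonds form, C2-C4 and N6-C8, and no bond breaks outright. C2-N7 and C4-C8, each drawn as a triple bond in the reactants, end as bonds of a new ring. That ring has five atoms, C2, C4, C8, N6 and N7. Each product is a pyrazole with the phenyl group on N6, the methyl group on C8, a hydrogen on C2 and the furyl group of its member on C4.

Both kinds of energy are computed on one set of geometries, optimised at B3LYP-D3(BJ)/def2-SVP, with the harmonic frequencies from there; a gap is called only where it is larger than 1.0 kcal/mol; the level B3LYP-D3(BJ)/def2-SVP and the gas phase apply to every barrier here; either member's barrier starts from the separated molecules; 298.15 K and 1 atm, ideal gas, are the conditions of the free energies; at the saddle point the two molecules move as one: of two molecules' translation and rotation only one molecule's is left, and the free energy counts that loss where the electronic energy does not. In electronic energy the barrier is 7.4 kcal/mol for the 3-furyl member and 4.5 kcal/mol for the 2-furyl member, a gap of 2.9 kcal/mol with the 2-furyl member as the lower. The barriers in free energy are 21.2 kcal/mol for the 3-furyl member and 18.5 kcal/mol for the 2-furyl member; between the two lies a gap of 2.7 kcal/mol, the 2-furyl member being the lower. The change from electronic energy to free energy moves the 3-furyl member's barrier by +13.8 kcal/mol and the 2-furyl member's by +14.0 kcal/mol; the gap between the two, counted as the 2-furyl member's barrier less the 3-furyl member's, changes from -2.9 kcal/mol to -2.7 kcal/mol, by 0.2 kcal/mol. Among 59 counted pairs that 82 reactions of the class form, a barrier's move has a median size of 12.1 kcal/mol, a gap's move one of 0.5 kcal/mol, and eight of ten gaps move by no more than 0.8 kcal/mol; counted over the 28 pairs whose gap is called in electronic energy: the same order in free energy in 20, the other order in none, too close to call in 8; this pair is one of those counted. For a further pair of this class, what the gap is in electronic energy serves as the estimate in free energy, and eight of ten stay within 0.8 kcal/mol of that; a barrier by itself moves by 12.1 kcal/mol in the median, at least twice as far as a gap (0.5 kcal/mol); how true the harmonic treatment is lies outside these numbers. Here the gap moves by 0.2 kcal/mol, which is within the allowance of 0.8 kcal/mol; and the order stands: the lower barrier is the 2-furyl member's in electronic energy and in free energy.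

How often such an estimate holds was counted on some computed cases of the class; for further cases it may hold less often.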